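You asked which groups sit beside the moving bond, and those groups are where we begin. `[c:1]1([CH:7]2CC2)c(c[n:4][n:8]1-[c:6]1[cH:5]cnc2cccc[c:3]21)C(=O)N/C(=N\[H])N`, compound P, joins a pyrazole ring to a quinoline through N8-C6, and a cyclopropyl group hangs on C1. `c1c(c[c:14]([c:17](-[c:13]2[n:16]ccc3n(c([n:9][c:10]32)CC)[C@@H](C2CC2)CC)[cH:15]1)[C:11](F)([F:18])F)Cl`, compound Q, joins a pyridine ring, fused to an imidazole, to a benzene ring bearing chlorine through C13-C17. Each shows the passage of two joined aromatic rings through one plane. Two things are alike in the drawings: one partner is a fused ring system, and the other is a single ring. One thing differs at the bond itself: N8-C6 starts from a ring nitrogen, whereas C13-C17 links carbon to carbon. A neural network potential named OrbMol v2 gave the energies and coordinates. Now take the neighbours in turn. Next to the axis of compound P, C3 belongs to a fused ring, C5 bears a hydrogen, C1 bears a branched alkyl carbon and N4 is bare. Next to the axis of compound Q, N16 is bare, C10 belongs to a fused ring, C15 bears a hydrogen and C14 bears a trifluoromethyl group. Look beyond the axis as well: compound P carries a guanidine joined through a carbonyl group on its pyrazole, and compound Q carries an ethyl group on its imidazole carbon and, on the imidazole nitrogen, a branched alkyl group ending in a cyclopropyl ring. The molecules differ in more than the groups beside the axis. Follow compound P through the passage, and keep the two ring planes in view. At the transition state C1 of compound P faces C5 and N4 faces C3. In the first minimum the angle between the two ring planes of compound P is about 60°, at the transition state 5°, in the second minimum about 65°. For the next contact, find H5 on C5 and H7 on the cyclopropyl carbon bonded to C1. Where C1 of compound P passes C5, the nearest approach is H7···H5 at 2.12 Å. Barriers count from the starting form, in gas-phase electronic energy. The calculation finds a barrier of 10.4 kcal/mol for compound P. Each barrier comes from one starting conformer only. End minus start of compound P is 0.3 kcal/mol, too little to call one the lower. The potential approximates ωB97M-V/def2-TZVPD. Now repeat the reading on the second drawing. In the flat form of compound Q C10 lines up with C15, and N16 with C14. The twist of one ring against the other of compound Q goes from about 50° in the first minimum to 0° at the saddle point and to about 50° in the second minimum. The torsion angle C10-C13-C17-C14 of compound Q is 180° at the saddle. The angle C13-C17-C15 of compound Q is 118° at all three points. Here H15 sits on C15, N9 is the imidazole nitrogen bonded to C10, and F18 is one of the fluorines on C11. Where C10 of compound Q passes C15, N9···H15 closes to 2.07 Å in the transition structure. Where N16 of compound Q passes C14, N16···F18 closes to 2.68 Å at the saddle point. C14-C11 of compound Q turns as well on the way. The torsion angle C17-C14-C11-F18 of compound Q measures -63° in the transition state. The same scale gives a 4.6 kcal/mol barrier for compound Q. The end of compound Q lies at 0.0 kcal/mol against the start, which counts as level. Each molecule has one located saddle point here, and others may exist. Set the two barriers side by side, and you have the comparison. Compound Q passes over a barrier 5.8 kcal/mol lower than that of compound P.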